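The 3-cyanophenyl member: `N#Cc1cccc([N:5]=[N+:4]=[N-:1])c1.C[C:9]([N+](=O)[O-])=[CH2:6]>>C[C@:9]1([N+](=O)[O-])[N:1]=[N:4][N:5](c2cccc(C#N)c2)[CH2:6]1`. The methyl member: `C[N:5]=[N+:4]=[N-:1].C[C:9]([N+](=O)[O-])=[CH2:6]>>C[N:5]1[N:4]=[N:1][C@:9](C)([N+](=O)[O-])[CH2:6]1`. Read from left to right, both reactions drawn here are of one class: each is a 1,3-dipolar cycloaddition of an azide to an alkene.

The single change between the two structures is the group on N5: a 3-cyanophenyl group in the 3-cyanophenyl member and a methyl group in the methyl member. That group is bonded directly to N5, an atom at which a new bond forms. In the 3-cyanophenyl member, N5 is attached to a carbon of a benzene ring, and the cyano group stands on the ring meta to that carbon, further off from the reacting atoms. Each azide is an unbranched chain of three nitrogen atoms, N5, N4 and N1, with a formal positive charge on N4 and a formal negative charge on N1. The alkene partner is the same in both reactions: C6 is a methylene end, joined by a double bond to C9, which carries a methyl group and a nitro group. Two bonds form in each reaction, N5-C6 and N1-C9. N5-N4 drops to a single bond, and C6-C9 drops to a single bond; no bond is drawn as breaking. Each product is a triazoline, a five-membered ring of N5, N4, N1, C9 and C6, with a double bond between N4 and N1. In this ring, C9 is a stereocentre bearing the methyl and nitro groups.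

Gaps of 1.0 kcal/mol or less are left uncalled; the two barriers have one kind of zero: the separated molecules; the level and the medium stay the same throughout: B3LYP-D3(BJ)/def2-SVP, in the gas phase; each structure is optimised at B3LYP-D3(BJ)/def2-SVP, and the harmonic frequencies are computed on it at the same level; a free energy here means 298.15 K and an ideal gas at 1 atm for every molecule; at the saddle point the two molecules move as one: of two molecules' translation and rotation only one molecule's is left, and the free energy counts that loss where the electronic energy does not. In electronic energy one finds a barrier of 12.5 kcal/mol for the 3-cyanophenyl member and of 10.1 kcal/mol for the methyl member, a gap of 2.4 kcal/mol with the methyl member as the lower. In free energy, the 3-cyanophenyl member has a barrier of 26.0 kcal/mol and the methyl member one of 24.3 kcal/mol; the methyl member's is the lower by 1.7 kcal/mol. Going from electronic energy to free energy, the barrier of the 3-cyanophenyl member moves by +13.5 kcal/mol, that of the methyl member by +14.2 kcal/mol; with its sign, as the methyl member's barrier less the 3-cyanophenyl member's, the gap reads -2.4 kcal/mol and then -1.7 kcal/mol: a move of 0.7 kcal/mol. Across 490 counted pairs of 505 reactions in this class, barriers move by 13.8 kcal/mol in the median, gaps by 0.5 kcal/mol, each taken without its sign; in eight of ten pairs the gap moves by 1.0 kcal/mol at most; among the 278 pairs with a called gap in electronic energy the order is the same in free energy for 222, the other way round for none and too close to call for 56; the count holds this pair too. Should a further pair of this class come up, take the gap in electronic energy as the estimate of the gap in free energy, usually to within 1.0 kcal/mol; a barrier by itself moves by 13.8 kcal/mol in the median, at least twice as far as a gap (0.5 kcal/mol); how true the harmonic treatment is lies outside these numbers. The gap of this pair moves by 0.7 kcal/mol, which lies within the 1.0 kcal/mol of eight in ten; the pair's order holds: the methyl member has the lower barrier in electronic energy and in free energy.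

How often such an estimate holds was counted on some computed cases of the class; for further cases it may hold less often.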